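Start with what sits on the reacting atoms in `F[C:2]1=[CH:3][CH2:4][N:5]=[N:9][C@H:1]1c1ccccc1>>F/[C:2]([CH:3]=[CH2:4])=[CH:1]\c1ccccc1.[N:5]#[N:9]`. C1 carries a phenyl group and one hydrogen, and it is the stereogenic centre of the molecule as drawn. Its neighbour C2 carries a fluorine. C3 has one hydrogen. C4 is a methylene with two hydrogens and no other group. The starting material is a six-membered ring of four carbons and two nitrogens. Going round it, C1 is bound to N9, N9 is double-bonded to N5, N5 is bound to C4, C4 to C3, C3 is double-bonded to C2, and C2 closes back to C1. In the reaction the C4-N5 bond and the C1-N9 bond break, and N5 and N9 leave as a molecule of dinitrogen, with a triple bond between them. The four carbons left form an open-chain diene: C4-C3 rises to a double bond, C3-C2 drops to a single bond, and C2-C1 rises to a double bond. C4 is now a terminal methylene, and C1 is an alkene carbon bearing the phenyl group.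

We have computed 48 reactions of this reaction's class ourselves and counted them into a card (the numbers of one class's reactions, counted together); as drawn, each of them is a retro-Diels-Alder loss of dinitrogen from a 3,6-dihydropyridazine to a diene; these reactions all start from a 3,6-dihydropyridazine with groups beside nitrogen and on the double bond; for each the path counted is the one that forms the new stereogenic double bond in the (Z) form. All energies here are electronic, at ωB97M-V/def2-TZVP//B3LYP-D3(BJ)/def2-SVP in the gas phase, and a barrier is measured from the minimum at the reactant end of the path. The card's barriers have a median of 14.0 kcal/mol; eight of ten lie between 11.0 kcal/mol and 16.7 kcal/mol. With each member left out in turn, the median of the others misses its barrier by 2.1 kcal/mol on the mean and comes within two kcal/mol for 40% of them. For this reaction, left out of the count, the card says 14.0 kcal/mol. The calculation on this reaction itself puts the barrier at 9.7 kcal/mol. Among the card's barriers this one lies under the lower end of the span that holds eight of ten. 4.3 kcal/mol too high: so the estimate came out, a miss larger than the card's mean error of 2.1 kcal/mol. For the two breaking bonds the card keeps two counts: one of the shorter and one of the longer in each reaction; at the saddle point, the shorter breaking bond (C4-N5 here) measures 1.71 Å to 1.84 Å in eight of ten of the card's reactions, 1.80 Å by the card's estimate and 1.66 Å in the calculation; the longer breaking bond (C1-N9 here) measures 1.85 Å to 1.97 Å in eight of ten of the card's reactions, 1.88 Å by the card's estimate and 1.92 Å in the calculation.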